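What would somebody say who saw only the two drawn structures? The forecaster thought at once of a shift of the alkynyl group from nitrogen to the neighbouring carbon. The drawing allows that reading. In `C#[C:7][N:3](C)[C-:4]=[NH2+:6]` the alkynyl carbon C7 sits on N3, which also bears a methyl group, and N3 is joined to C4, the carbon drawn with the negative formal charge next to the positively drawn N6. In `C#[C:7]/[C:4](=[N:3]/C)[NH2:6]` C7 sits on C4. So C4-C7 forms, N3-C7 breaks, and C4, N3 and C7 make up a three-membered ring at the transition state, with N6 outside it.

How did the reasoning go on from there? The forecaster pictured C4 as a centre stabilised by both of its nitrogen neighbours. It reasoned that part of this stabilisation would have to be given up during the shift, so the climb should be costly. The forecaster thought that a strong release of energy on the way to the neutral product would temper that cost somewhat. From the same release the forecaster inferred that the transition state should look like the reactant and would therefore be early. The old bond from N3 to C7 was expected to be stretched only slightly, and the new bond from C4 to C7 was expected to be still long, with C7 leaning over between the two atoms.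

What has to be known to test this? The geometry of the saddle point comes before anything else. Is it a proper saddle point at all? The optimised structure has a single imaginary frequency of 356i cm-1. Where does the new bond stand there? The calculation finds C4-C7 measuring 1.54 Å at the transition state, set against C4-C7 measuring 1.45 Å at the product end of the path. The blind forecast of 2.05 Å for C4-C7 at the transition state was 0.51 Å too long. And the bond that has to go? It starts with N3-C7 measuring 1.36 Å at the reactant end of the path, and at the top of the path the structure shows N3-C7 measuring 1.49 Å at the transition state. On that distance, the forecast of 1.60 Å for N3-C7 was 0.11 Å too long, which counts as a hit.

Lengths alone do not tell how much bonding there is, and for that a second measure is needed. A word on conventions: the bond orders are of Wiberg's kind, in the IAO basis and the charges are IAO charges, at B3LYP-D3(BJ)/def2-SVP. By this measure the saddle point carries a bond order of 0.79 for C4-C7 at the transition state and a bond order of 0.79 for N3-C7. How far along its own way is each bond? In the calculation C4-C7 has covered 74% of the way to its product bond order, while N3-C7 has covered 30% of the way to its product bond order. Which of the two does the motion over the top involve? Of the stretching of the two forming and breaking bonds in the imaginary mode, C4-C7 makes up 68%. What does that make of the saddle point as a whole? Computed over both bonds, on average the two forming and breaking bonds stand at 52% of their change in bond order at the transition state. As to its place on the path, the blind forecast that the transition state would be early does not hold: the saddle point is central.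

What remains is the energy, and an energy needs its frame stated. Here the level is M06-2X/def2-TZVP//B3LYP-D3(BJ)/def2-SVP in the gas phase and the energies are given in electronic energy, unless something else is named; a barrier is counted from the minimum at the reactant end of the path. What lies at the far end of the path? The product end comes out with a -31.2 kcal/mol reaction energy in electronic energy between the minima at the two ends of the path at M06-2X/def2-TZVP//B3LYP-D3(BJ)/def2-SVP in the gas phase. How high is the top? The shift has to pass a 43.8 kcal/mol barrier in electronic energy above the minimum at the reactant end of the path at M06-2X/def2-TZVP//B3LYP-D3(BJ)/def2-SVP in the gas phase. The blind forecast of 28.0 kcal/mol for the barrier in electronic energy above the minimum at the reactant end of the path at M06-2X/def2-TZVP//B3LYP-D3(BJ)/def2-SVP in the gas phase was 15.8 kcal/mol too low.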